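We start with what the forecaster could see: two structures, the bonds that change, the level and the medium. It could see no number from the calculation. Let us put the same drawing on the board: `C/[N:1]=[C:4](\c1ccco1)[O:3][c:7]1ccccc1>>C[N:1]([C:4](c1ccco1)=[O:3])[c:7]1ccccc1`.

As drawn, from left to right, this step is a Chapman rearrangement.

Let us read the left side atom by atom. C4 carries the furyl group, a double bond to N1 and a single bond to O3. N1 carries a methyl group, and O3 is joined to C7, a carbon of the phenyl ring. On the right side the phenyl ring sits on N1 through C7, and C4 has its double bond to O3. The methyl group stays on N1, and the furyl group stays on C4. C7-N1 forms and C7-O3 breaks, while C4-N1 drops to a single bond and O3-C4 rises to a double bond.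

Now the forecaster's line of thought, told at an easy pace. The forecaster pictured the lone pair of N1 attacking C7 as C7-O3 let go. It pictured C7 bridging the leaving oxygen and the incoming nitrogen, in a ring of N1, C4, O3 and C7. The forecaster reasoned that the phenyl ring would have to accept negative charge, in the manner of an addition-elimination. It reasoned that this charge would be poorly stabilized with no electron-withdrawing substituents on that ring. The forecaster thought the furyl group would lend a little help, and it judged that the methyl group would neither hinder nor aid much. The forecaster concluded that the barrier would be set by that poorly stabilized charge and eased slightly by the furyl group.

For the geometry, the forecaster reasoned that oxygen and nitrogen are similar in size. It expected two partial bonds of nearly equal length, with the forming one perhaps marginally longer. The forecaster argued that the geometric constraint of the ring would force an essentially symmetric arrangement, and it concluded that the transition state would be central.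

Now we turn to the computed path and walk along it. The transition state of this step comes with a single imaginary frequency of 601i cm-1. The path has a single stage. C7-N1 makes up 45% of the stretching of the two forming and breaking bonds in the imaginary mode, and C7-O3 makes up 55% of the stretching of the two forming and breaking bonds in the imaginary mode.

How high is the climb from `C/N=C(/Oc1ccccc1)c1ccco1`? Unless something else is named, an energy here is an electronic energy with zero-point energy at ωB97M-V/def2-TZVP on geometries from B3LYP-D3(BJ)/def2-SVP in the gas phase, and a barrier is counted from the minimum at the reactant end of the path. The calculation gives a barrier of 38.9 kcal/mol in electronic energy with zero-point energy above the minimum at the reactant end of the path at ωB97M-V/def2-TZVP//B3LYP-D3(BJ)/def2-SVP in the gas phase. The blind forecast of 38.0 kcal/mol for the barrier in electronic energy with zero-point energy above the minimum at the reactant end of the path at ωB97M-V/def2-TZVP//B3LYP-D3(BJ)/def2-SVP in the gas phase came out 0.9 kcal/mol too low, which counts as a hit.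

Next we look at the whole step, from the left side of the board to `CN(C(=O)c1ccco1)c1ccccc1`, where we find a reaction energy in electronic energy with zero-point energy between the minima at the two ends of the path at ωB97M-V/def2-TZVP//B3LYP-D3(BJ)/def2-SVP in the gas phase that comes to -15.4 kcal/mol.

Let us take the distances one bond at a time. For the new bond, the optimised path has a C7-N1 distance of 1.43 Å at the product end of the path and a C7-N1 distance of 1.84 Å at the transition state. The forecast of 1.97 Å for C7-N1 came out 0.13 Å too long, which counts as a hit.

On the oxygen side we begin from a C7-O3 distance of 1.38 Å at the reactant end of the path and arrive at a C7-O3 distance of 1.71 Å at the transition state. The forecast of 1.93 Å for C7-O3 came out 0.22 Å too long.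

That leaves the question of how far the electrons have moved. Bond orders are Wiberg bond orders in the IAO basis and charges are IAO charges, at B3LYP-D3(BJ)/def2-SVP. The four bonds around the reacting atoms read as follows on the board: the calculation has a C7-N1 bond order of 0.51 at the transition state and a C7-O3 bond order of 0.57, and beside them stand an O3-C4 bond order of 1.24 and a C4-N1 bond order of 1.52. C7-N1 stands at 49% of its change in bond order, and C7-O3 stands at 42% of its change in bond order. The two forming and breaking bonds have made 46% of their change in bond order on average. The blind forecast that the transition state would be central holds: the saddle point is central.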